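Question: for the step `O=[N+]([O-])c1ccc(/[CH:2]=[CH:8]\[CH2:1][O:9][CH:6]=[CH2:3])cc1>>O=[N+]([O-])c1ccc([C@@H:2]([CH2:3][CH:6]=[O:9])[CH:8]=[CH2:1])cc1`, how far does the barrier differ from level to level when the structures on the path stay those of one optimisation?

Read the drawing first. C2 carries the benzene ring, which has its nitro group opposite the point of attachment, and C2 is doubly bonded to C8. C8 is joined to the methylene carbon C1, and C1 to the ether oxygen O9. On the other side of O9 stands the vinyl group, with C6 doubly bonded to its methylene end C3. The chain C2, C8, C1, O9, C6, C3 thus runs through six atoms, and its two ends are the atoms that meet. C3-C2 forms and O9-C1 breaks. C6-O9 rises to a double bond, which gives the aldehyde group of the product. C1-C8 rises to a double bond as well, which gives a vinyl group on C2. C3-C6 drops to a single bond, and so does C8-C2. At the saddle point the reacting atoms form a ring of six atoms, in a boat shape.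

The step drawn here, read from left to right, is a Claisen-type [3,3]-sigmatropic rearrangement of an allyl vinyl or allyl aryl ether, sulfide or amine.

The saddle point and the minima on both sides were optimised at B3LYP-D3(BJ)/def2-SVP, and every other level here is a single point on those structures. Two questions are open: what does each other level do to the barrier, and what barrier does each level give?

One convention covers the energies from here on: unless something else is named, an energy here is an electronic energy at B3LYP-D3(BJ)/def2-SVP in the gas phase and a barrier is counted from the reactant at its lowest located minimum. Two of the levels differ from the geometry's own in one feature of the name each, and they come first. The dispersion term is absent from the name of the first: from B3LYP-D3(BJ)/def2-SVP to B3LYP/def2-SVP//B3LYP-D3(BJ)/def2-SVP the barrier, counted from the reactant at its lowest located minimum, rises by 3.5 kcal/mol; both barriers are in electronic energy in the gas phase. The second keeps that term and takes a new basis set: from B3LYP-D3(BJ)/def2-SVP to B3LYP-D3(BJ)/def2-TZVP//B3LYP-D3(BJ)/def2-SVP the barrier, counted from the reactant at its lowest located minimum, falls by 1.9 kcal/mol; both barriers are in electronic energy in the gas phase. Next comes a new functional on that same basis set: from B3LYP-D3(BJ)/def2-SVP to M06-2X/def2-TZVP//B3LYP-D3(BJ)/def2-SVP the barrier, counted from the reactant at its lowest located minimum, rises by 8.2 kcal/mol; both barriers are in electronic energy in the gas phase. The sequence closes with a level that differs in both functional and basis set: from B3LYP-D3(BJ)/def2-SVP to ωB97X-D/6-311+G(d,p)//B3LYP-D3(BJ)/def2-SVP the barrier, counted from the reactant at its lowest located minimum, rises by 5.5 kcal/mol; both barriers are in electronic energy in the gas phase.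

The barriers themselves stand in the same order of levels, with the geometry's own level in front: the barrier in electronic energy above the reactant at its lowest located minimum in the gas phase, always with the saddle point and the minima on both sides as optimised at B3LYP-D3(BJ)/def2-SVP, comes to 34.2 kcal/mol at B3LYP-D3(BJ)/def2-SVP, 37.7 kcal/mol at B3LYP/def2-SVP, 32.3 kcal/mol at B3LYP-D3(BJ)/def2-TZVP, 42.4 kcal/mol at M06-2X/def2-TZVP and 39.7 kcal/mol at ωB97X-D/6-311+G(d,p).

Now the other end of the path: what reaction energy does each level give? The calculation starts from a reaction energy that comes to -14.0 kcal/mol in electronic energy between the reactant and the product, each at its lowest located minimum at B3LYP-D3(BJ)/def2-SVP in the gas phase. Beside it stands a reaction energy that comes to -12.0 kcal/mol in electronic energy between the reactant and the product, each at its lowest located minimum at B3LYP/def2-SVP//B3LYP-D3(BJ)/def2-SVP in the gas phase. The new basis set brings a reaction energy that comes to -13.5 kcal/mol in electronic energy between the reactant and the product, each at its lowest located minimum at B3LYP-D3(BJ)/def2-TZVP//B3LYP-D3(BJ)/def2-SVP in the gas phase. Then comes a reaction energy that comes to -13.2 kcal/mol in electronic energy between the reactant and the product, each at its lowest located minimum at M06-2X/def2-TZVP//B3LYP-D3(BJ)/def2-SVP in the gas phase. The sequence ends with a reaction energy that comes to -17.3 kcal/mol in electronic energy between the reactant and the product, each at its lowest located minimum at ωB97X-D/6-311+G(d,p)//B3LYP-D3(BJ)/def2-SVP in the gas phase.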